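Both paths start from the same two molecules and make the same ring. One partner is `C[N+:5](=[CH2:1])[CH2-:9]`: N5 carries a methyl group and stands between two methylene ends, C1 and C9, with a formal positive charge on N5 and a formal negative charge on C9. The drawing puts a double bond between C1 and N5. The other partner is `C/[CH:3]=[CH:8]\OC(F)(F)F`: C3 carries a methyl group, C8 carries the oxygen of the trifluoromethoxy group, and a double bond joins the two.

The reaction as drawn is `C[N+:5](=[CH2:1])[CH2-:9].C/[CH:3]=[CH:8]\OC(F)(F)F>>C[N:5]1[CH2:1][C@H:3](C)[C@H:8](OC(F)(F)F)[CH2:9]1`. The bond C1-C3 forms, and the bond C9-C8 forms. C1-N5 drops to a single bond, and C3-C8 drops to a single bond. The drawn product is a ring of five atoms, N5, C1, C3, C8 and C9, with the methyl group on C3, the trifluoromethoxy group on C8 and the methyl group on N5.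

If the new bonds are the same, what separates the two paths? Their names do. One path is endo and ends in `C[C@H:3]1[CH2:1][N:5](C)[CH2:9][C@H:8]1OC(F)(F)F`; the other is exo and ends in `C[C@@H:3]1[CH2:1][N:5](C)[CH2:9][C@@H:8]1OC(F)(F)F`. The two drawn products have the same connections and are mirror images, but the hand drawn is arbitrary: each path gives both enantiomers. Three questions are open. Do the two new bonds come equally far on each path? What barrier does each path have? And what tells the two transition states apart?

Begin with the endo path. At its transition state the reacting atoms form a ring of five atoms. The optimised structure has C1-C3 at 2.48 Å and C9-C8 at 2.46 Å at the endo transition state. Does one of these two bonds run ahead of the other? For the progress of a bond, bond orders are Wiberg bond orders in the IAO basis and charges are IAO charges, at B3LYP-D3(BJ)/def2-SVP. C1-C3 and C9-C8 are about equally far along at the endo transition state.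

Now the exo path, whose reacting atoms also form a ring of five atoms at the transition state. Its optimised structure shows C1-C3 at 2.49 Å and C9-C8 at 2.51 Å at the exo transition state. Does one bond run ahead here? At the exo transition state, C1-C3 and C9-C8 are about equally far along.

Both structures are now in view. Where on the way do they lie, near the two starting molecules or near the ring? The transition state is early in both paths.

What barrier does each path have? The level is ωB97M-V/def2-TZVP//B3LYP-D3(BJ)/def2-SVP in the gas phase, the energies are given in electronic energy and a barrier is counted from the separated molecules, unless something else is named. For the two paths, the barrier in electronic energy above the separated molecules at ωB97M-V/def2-TZVP//B3LYP-D3(BJ)/def2-SVP in the gas phase on the exo path, -0.1 kcal/mol, and that on the endo path, 0.8 kcal/mol, are about the same. Put as a gap, the barrier in electronic energy above the separated molecules at ωB97M-V/def2-TZVP//B3LYP-D3(BJ)/def2-SVP in the gas phase of the endo path and that of the exo path lie 0.9 kcal/mol apart, which counts as about the same. On the verdict, the exo path and the endo path lie too close to name a winner.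

What tells the two transition states apart? One of the new bonds can be laid beside its counterpart on the other path. C9-C8 at the exo transition state, 2.51 Å, is longer than that bond at the endo transition state, 2.46 Å. The other measures of the two saddle points stand side by side as well: the two paths are about the same in the C1-C3 distance, the charge on C1, the charge on C9, the charge on C3 and the charge on C8, all at the transition state.

What of the two products at the end of the paths? The reaction energy in electronic energy between the separate, relaxed molecules of the two sides at ωB97M-V/def2-TZVP//B3LYP-D3(BJ)/def2-SVP in the gas phase on the exo path, -74.6 kcal/mol, and that on the endo path, -74.6 kcal/mol, are about the same.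

How do the barriers look with the method behind the geometries? The barrier in electronic energy above the separated molecules at B3LYP-D3(BJ)/def2-SVP in the gas phase on the exo path, -3.1 kcal/mol, and that on the endo path, -2.6 kcal/mol, are about the same.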